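Study notes, tetrazine step. Groups, read off `COC(=O)[c:9]1[n:5][n:3][cH:4][n:10][n:11]1.CC[C:7]#[C:6]C>>CC[C:7]1=[C:6](C)[C@@H:4]2[N:3]=[N:5][C@@:9]1(C(=O)OC)[N:11]=[N:10]2`: C9 carries the methyl ester group and C4 a single hydrogen, while on the other partner C7 carries an ethyl group and C6 a methyl group. The step drawn here, read from left to right, is a Diels-Alder reaction of an azine with an alkyne. Left side, two molecules. The azine is a tetrazine: one six-membered ring of four nitrogens and two carbons, with C9 and C4 opposite each other, N5 and N3 linking them on one side, N11 and N10 on the other. Its partner is an open chain of five carbons with the triple bond between C7 and C6. Neither alkyne carbon bears a hydrogen. Right side, one molecule: a bicyclic compound with C9 and C4 as bridgeheads and three two-atom bridges, the two nitrogen pairs and C7 with C6. Two bonds form: C9-C7 is a new bond, and C4-C6 is a new bond. C9-C7 ties the ester-bearing ring carbon to the ethyl-bearing alkyne carbon; C4-C6 ties the hydrogen-bearing ring carbon to the methyl-bearing one. Nothing is gone outright as drawn: no pair of bonded atoms on the left is apart on the right. The remaining changes are in bond order. C7-C6 is a triple bond on the left and a double bond on the right. C9-N11 drops to a single bond, C9-N5 drops to a single bond, N3-C4 drops to a single bond, and N10-C4 drops to a single bond. N5-N3 rises to a double bond, and N11-N10 rises to a double bond. The product has C9 and C4 drawn as stereocentres. Electronic energies in the gas phase are used throughout; one set of geometries, optimised at B3LYP-D3(BJ)/def2-SVP, serves both levels; reaction energies are differences between the separate, relaxed molecules of the two sides. From M06-2X/def2-TZVP to ωB97M-V/def2-TZVP this step's reaction energy goes from -36.9 kcal/mol to -41.0 kcal/mol, a shift of -4.1 kcal/mol. For this class (182 counted steps), the shift has a median of -3.1 kcal/mol, eight of ten from -4.0 kcal/mol to -2.2 kcal/mol; this step, one of those counted, lies under that span. On a further step of the class, the class's rule gives that step's reaction energy at ωB97M-V/def2-TZVP as the one at M06-2X/def2-TZVP less 3.1 kcal/mol, allowing 0.9 kcal/mol (how far that span reaches from its median); what the margin covers is the shift's spread among the counted steps, not the error of either level. This step by the rule: -36.9 kcal/mol less 3.1 kcal/mol comes to -40.0 kcal/mol; at ωB97M-V/def2-TZVP the calculation gives -41.0 kcal/mol, 1.0 kcal/mol away, outside the margin; if the 3.1 kcal/mol is left out, the gap comes to 4.1 kcal/mol.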